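Exam question: which bonds change in the step `Clc1cccc([C@H:2]2[CH2:3][C@H:7]3[CH:6]=[CH:10][C@@H:8]2[CH:4]=[CH:11]3)c1>>Clc1cccc([CH:2]=[CH2:3])c1.[cH:7]1[cH:6][cH:10][cH:8][cH:4][cH:11]1`, and what does the calculation give for its barrier? The step drawn here, read from left to right, is a retro-Diels-Alder loss of an alkene from a bicyclooctadiene to an arene. C7-C3 and C8-C2 have to break, and no bond has to form between atoms that were apart. In the reactant, C7 and C8 are the two bridgehead carbons, each bearing one hydrogen, and three bridges join them: the saturated pair C3 and C2, the pair C6 and C10 with one double bond, and the pair C11 and C4 with the other double bond. Each pair of bridges closes a six-membered ring. C3 is a methylene carbon. C2 bears one hydrogen and a phenyl ring with chlorine at its meta position, and this aryl group is the one substituent on the bicyclic frame. C8-C2 thus ends at the aryl-bearing carbon and C7-C3 at the methylene carbon. C2, C7 and C8 are the stereocentres of the reactant as drawn, and the products have none. C2-C3 rises to a double bond, which makes a chlorostyrene with C3 as its methylene end and C2 as the alkene carbon bearing the aryl group. The six carbons C7, C6, C10, C8, C4 and C11 become benzene: C7-C6, C7-C11, C10-C8 and C8-C4 gain double-bond character, and C6-C10 and C4-C11, drawn double in the reactant, are now bonds of the benzene ring. Geometries from B3LYP-D3(BJ)/def2-SVP; on them electronic energies in the gas phase, barriers from the reactant at its lowest located minimum. This step's barrier reads 28.0 kcal/mol at M06-2X/def2-TZVP and 31.8 kcal/mol at ωB97M-V/def2-TZVP, a move by +3.8 kcal/mol. Among the 124 steps of its class computed alike the median move is +3.2 kcal/mol; between +2.9 kcal/mol and +3.5 kcal/mol lie eight of ten: this step lies over the upper end of that span. Take the barrier at M06-2X/def2-TZVP of a next step computed alike and add the median of its class; the barrier at ωB97M-V/def2-TZVP should lie within 0.3 kcal/mol of that: eight of ten or more of the counted steps lay inside. Taken as it is, this step's barrier at M06-2X/def2-TZVP misses the one at ωB97M-V/def2-TZVP by 3.8 kcal/mol; with the median added it reads 31.2 kcal/mol and misses by 0.6 kcal/mol: outside the allowance. This step belongs to the 124 steps counted.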